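Faced with `c1cc(ccc1Nc1nc(S[C@H](c2ccccc2)C(=O)OC)n[c:1](n1)[Cl:6])Oc1ccccc1.n1[n-:8]ccc1>>c1ccccc1Oc1ccc(Nc2nc(S[C@H](c3ccccc3)C(=O)OC)n[c:1](n2)-[n:8]2cccn2)cc1.[Cl-:6]`, the forecaster reasoned that C1 should be strongly electrophilic because its two ring nitrogen neighbours could carry the negative charge as N8 added. It thought the sulfur substituent and the anilino group would soften this activation only slightly. What happens here is an attack of an anion at an aromatic carbon that bears a halogen. In the drawn structures, C1 is a ring carbon bearing Cl6 and N8 is the anionic nitrogen of the pyrazolide. C1-N8 forms and C1-Cl6 breaks.

How high should the barrier be? The forecaster reasoned that the anion should first bind to the substrate at its acidic anilino hydrogen. It argued that part of that binding would have to be given up as the anion moved over to C1. That cost was expected to raise the barrier above what the intrinsic ease of the step would suggest.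

What should the transition state look like? The forecaster reasoned that chloride would be a good leaving group on such an electron-poor ring. It expected the attack and the departure of chloride to be coupled. It pictured N8 substantially bonded to C1. C1-Cl6 was expected to be stretched moderately beyond its normal length.

Now the energy. Both geometries and energies come from OrbMol v2 (a neural network potential). Counting starts at the complex of the two partners, with gas-phase electronic energy, save where noted. The calculation arrives at a barrier that comes to 8.7 kcal/mol. The blind guess of 9.0 kcal/mol for the barrier came out 0.3 kcal/mol too high. For the step as a whole there is a -43.5 kcal/mol reaction energy from one end of the path to the other, where the products remain together as one complex. The barrier rests on one initial conformer.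

Next, the look of the transition state. Wiberg bond orders and charges are those of GFN2-xTB. The new bond C1-N8 comes up here. The product has C1-N8 measuring 1.41 Å at the path's end. At the saddle point the optimised structure has a C1-N8 bond order of 0.23 in the transition structure and C1-N8 measuring 2.30 Å in the transition state. The guess of 1.90 Å for C1-N8 ended up 0.40 Å too short.

The bond to chlorine remains. The reactant has C1-Cl6 measuring 1.74 Å at the reactant end of the path. The saddle point shows a C1-Cl6 bond order of 0.96 at the saddle beside C1-Cl6 measuring 1.74 Å in the transition state. Concerning this length, the forecast of 2.00 Å for C1-Cl6 came out 0.26 Å too long. The potential was trained to match ωB97M-V in def2-TZVPD. To agree with DFT on similar steps, the energy of the saddle point was lowered by three tenths of a kcal/mol.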